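`COC(=O)[C:6]1=[C:1](OC(F)(F)F)[C@H:7]2O[C@@H:2]1[CH:5]=[CH:9]2`

The bonds that concern us are C7-C9 and C2-C5, and we write them on the board inside the whole reaction: `COC(=O)[C:6]1=[C:1](OC(F)(F)F)[C@H:7]2O[C@@H:2]1[CH:5]=[CH:9]2>>COC(=O)[c:6]1[c:1](OC(F)(F)F)[cH:7]o[cH:2]1.[CH:9]#[CH:5]`. Both of them break. C7 and C2 are the two bridgehead carbons, each joined to the bridging oxygen, and C5 and C9 make up the two-carbon bridge with its double bond. C1 carries the trifluoromethoxy group and C6 the ester group. On the product side, C7-C1 rises to a double bond, C6-C2 rises to a double bond, C1-C6 drops to a single bond, and C5-C9 ends as the triple bond of the alkyne that leaves. The atoms C7, C1, C6, C2 and the bridging oxygen remain as the five-membered furan ring.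

As drawn, from left to right, this step is a retro-Diels-Alder loss of an alkyne from a 7-oxanorbornadiene to a furan.

The saddle point and the minima on both sides were optimised at B3LYP-D3(BJ)/def2-SVP in the gas phase. Every other level here is a single point on those structures. Three questions now stand on the board. How high is the barrier at the level of the optimisation? What does each of the other levels give for that barrier and for the reaction energy? How far is each of them from the level of the optimisation?

Barriers are counted from the minimum at the reactant end of the path; unless something else is named they are given in electronic energy, in the gas phase, at B3LYP-D3(BJ)/def2-SVP. For the optimised structures we have a 38.7 kcal/mol barrier in electronic energy above the minimum at the reactant end of the path at B3LYP-D3(BJ)/def2-SVP in the gas phase. Next we go along the board one entry after another. The opening entry gives a 41.1 kcal/mol barrier in electronic energy above the minimum at the reactant end of the path at B3LYP/6-31G(d)//B3LYP-D3(BJ)/def2-SVP in the gas phase. A second single point with that same basis set gives a 43.0 kcal/mol barrier in electronic energy above the minimum at the reactant end of the path at M06-2X/6-31G(d)//B3LYP-D3(BJ)/def2-SVP in the gas phase. Back on the basis set of the optimisation, the next entry gives a 45.4 kcal/mol barrier in electronic energy above the minimum at the reactant end of the path at ωB97X-D/def2-SVP//B3LYP-D3(BJ)/def2-SVP in the gas phase. The remaining basis set closes the row with a 43.2 kcal/mol barrier in electronic energy above the minimum at the reactant end of the path at PBE0-D3(BJ)/def2-TZVP//B3LYP-D3(BJ)/def2-SVP in the gas phase.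

Now the product end of the path, in the same order of levels. The optimised structures carry a reaction energy of 13.4 kcal/mol in electronic energy between the minima at the two ends of the path at B3LYP-D3(BJ)/def2-SVP in the gas phase. The next entry on the board is a reaction energy of 15.0 kcal/mol in electronic energy between the minima at the two ends of the path at B3LYP/6-31G(d)//B3LYP-D3(BJ)/def2-SVP in the gas phase. Beside it we write a reaction energy of 17.6 kcal/mol in electronic energy between the minima at the two ends of the path at M06-2X/6-31G(d)//B3LYP-D3(BJ)/def2-SVP in the gas phase. Then comes a reaction energy of 18.3 kcal/mol in electronic energy between the minima at the two ends of the path at ωB97X-D/def2-SVP//B3LYP-D3(BJ)/def2-SVP in the gas phase. The row closes with a reaction energy of 22.1 kcal/mol in electronic energy between the minima at the two ends of the path at PBE0-D3(BJ)/def2-TZVP//B3LYP-D3(BJ)/def2-SVP in the gas phase.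

We return to the barrier and set each single point beside the level of the optimisation, keeping the same order. Set against B3LYP-D3(BJ)/def2-SVP, B3LYP/6-31G(d)//B3LYP-D3(BJ)/def2-SVP raises the barrier, counted from the minimum at the reactant end of the path, by 2.4 kcal/mol, both in electronic energy in the gas phase. For the second entry, set against B3LYP-D3(BJ)/def2-SVP, M06-2X/6-31G(d)//B3LYP-D3(BJ)/def2-SVP raises the barrier, counted from the minimum at the reactant end of the path, by 4.3 kcal/mol, both in electronic energy in the gas phase. On the basis set of the optimisation, set against B3LYP-D3(BJ)/def2-SVP, ωB97X-D/def2-SVP//B3LYP-D3(BJ)/def2-SVP raises the barrier, counted from the minimum at the reactant end of the path, by 6.7 kcal/mol, both in electronic energy in the gas phase. Closing the row, set against B3LYP-D3(BJ)/def2-SVP, PBE0-D3(BJ)/def2-TZVP//B3LYP-D3(BJ)/def2-SVP raises the barrier, counted from the minimum at the reactant end of the path, by 4.5 kcal/mol, both in electronic energy in the gas phase.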